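`C[Si](C)(C)CC[CH:6]=[O+:7][BH3-:4]`

C6 carries one hydrogen, a double bond to O7 and a chain of two methylene groups that ends in a trimethylsilyl group. O7 carries the positive formal charge and a bond to B4. B4 carries the negative formal charge and three hydrogens, H4 among them. The step is drawn as `C[Si](C)(C)CC[CH:6]=[O+:7][BH3-:4]>>C[Si](C)(C)CC[CH2:6][O:7][BH2:4]`.

Which bonds change? B4-H4 breaks, H4-C6 forms, and C6-O7 drops to a single bond. The formal charges on O7 and B4 are gone on the right-hand side. The step drawn here, read from left to right, is a hydride shift from boron to carbon in the Lewis adduct of a borane and a carbonyl compound.

What would one expect from these structures? The forecaster reasoned that the reactant would already hold the charge separation that favours the transfer. It expected the transition state to relieve this separation and the climb to be easy. The forecaster argued that a carbon-oxygen double bond and a boron-hydrogen bond would give way to a carbon-hydrogen bond, a carbon-oxygen single bond and a stronger boron-oxygen bond. It expected the neutral boron and the end of the charge separation to make the step strongly exothermic.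

How high is the barrier? What follows is electronic energy at ωB97M-V/def2-TZVP on geometries from B3LYP-D3(BJ)/def2-SVP in the gas phase wherever nothing else is named, with each barrier counted from the reactant at its lowest located minimum. The calculation finds a 14.1 kcal/mol barrier in electronic energy above the reactant at its lowest located minimum at ωB97M-V/def2-TZVP//B3LYP-D3(BJ)/def2-SVP in the gas phase. The blind forecast of 10.0 kcal/mol for the barrier in electronic energy above the reactant at its lowest located minimum at ωB97M-V/def2-TZVP//B3LYP-D3(BJ)/def2-SVP in the gas phase lies 4.1 kcal/mol under the calculated value.

What happens to that number when the kind of energy changes? Zero-point energy is the vibrational energy that a molecule keeps even in its lowest state. With this term the step has a 13.3 kcal/mol barrier in electronic energy with zero-point energy above the reactant at its lowest located minimum at ωB97M-V/def2-TZVP//B3LYP-D3(BJ)/def2-SVP in the gas phase. Going from electronic energy to electronic energy with zero-point energy at B3LYP-D3(BJ)/def2-SVP in the gas phase moves the barrier, counted from the reactant at its lowest located minimum, by 0.8 kcal/mol, which counts as about the same.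

Enthalpy comes next, and the step has a 12.9 kcal/mol barrier in enthalpy above the reactant at its lowest located minimum at ωB97M-V/def2-TZVP//B3LYP-D3(BJ)/def2-SVP in the gas phase. Going from electronic energy to enthalpy at B3LYP-D3(BJ)/def2-SVP in the gas phase lowers the barrier, counted from the reactant at its lowest located minimum, by 1.2 kcal/mol.

Free energy is the next kind, and the saddle point stands as a 13.9 kcal/mol barrier in free energy (harmonic, 1 atm) above the reactant at its lowest located minimum at ωB97M-V/def2-TZVP//B3LYP-D3(BJ)/def2-SVP in the gas phase. Going from electronic energy to free energy (harmonic, 1 atm) at B3LYP-D3(BJ)/def2-SVP in the gas phase moves the barrier, counted from the reactant at its lowest located minimum, by 0.2 kcal/mol, which counts as about the same. The treatment of the low modes gives a 13.7 kcal/mol barrier in free energy (low modes after Grimme, 1 atm) above the reactant at its lowest located minimum at ωB97M-V/def2-TZVP//B3LYP-D3(BJ)/def2-SVP in the gas phase.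

What does the standard state do? The harmonic treatment gives a 13.9 kcal/mol barrier in free energy (harmonic, 1 M) above the reactant at its lowest located minimum at ωB97M-V/def2-TZVP//B3LYP-D3(BJ)/def2-SVP in the gas phase. The treatment of the low modes gives a 13.7 kcal/mol barrier in free energy (low modes after Grimme, 1 M) above the reactant at its lowest located minimum at ωB97M-V/def2-TZVP//B3LYP-D3(BJ)/def2-SVP in the gas phase.

Does the level of theory move the barrier? Keeping the structures of the saddle point and of the minima on both sides as B3LYP-D3(BJ)/def2-SVP gave them, the barrier in electronic energy above the reactant at its lowest located minimum in the gas phase is 15.4 kcal/mol at B3LYP-D3(BJ)/def2-SVP, 13.8 kcal/mol at PBE0-D3(BJ)/def2-TZVP, 14.3 kcal/mol at ωB97X-D/6-311+G(d,p) and 14.1 kcal/mol at ωB97M-V/def2-TZVP. Two of these levels can be set beside the level of the geometry. Set against B3LYP-D3(BJ)/def2-SVP, PBE0-D3(BJ)/def2-TZVP//B3LYP-D3(BJ)/def2-SVP lowers the barrier, counted from the reactant at its lowest located minimum, by 1.6 kcal/mol, both in electronic energy in the gas phase. Set against B3LYP-D3(BJ)/def2-SVP, ωB97X-D/6-311+G(d,p)//B3LYP-D3(BJ)/def2-SVP lowers the barrier, counted from the reactant at its lowest located minimum, by 1.1 kcal/mol, both in electronic energy in the gas phase.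

Where does the step lead? The path closes with a reaction energy of -34.8 kcal/mol in electronic energy between the minima at the two ends of the path at ωB97M-V/def2-TZVP//B3LYP-D3(BJ)/def2-SVP in the gas phase. The geometry's own level gives a reaction energy of -35.0 kcal/mol in electronic energy between the minima at the two ends of the path at B3LYP-D3(BJ)/def2-SVP in the gas phase. The separate molecules come to a reaction energy of -36.6 kcal/mol in electronic energy between the separate, relaxed molecules of the two sides at ωB97M-V/def2-TZVP//B3LYP-D3(BJ)/def2-SVP in the gas phase. The blind forecast of -40.0 kcal/mol for the reaction energy in electronic energy between the separate, relaxed molecules of the two sides at ωB97M-V/def2-TZVP//B3LYP-D3(BJ)/def2-SVP in the gas phase lies 3.4 kcal/mol under the calculated value.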